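`[H]/N=[C:1](/[NH:7][CH:4]=O)[CH3:5]`

At the saddle point the reacting atoms C1, C5, C4 and N7 form a ring of four atoms, and every bond that changes in this step lies on that ring. The starting molecule `[H]/N=[C:1](/[NH:7][CH:4]=O)[CH3:5]` carries on C1 an imine nitrogen, the methyl carbon C5 and the nitrogen N7, and N7 in turn holds the formyl carbon C4. The whole step is `[H]/N=[C:1](/[NH:7][CH:4]=O)[CH3:5]>>O=[CH:4][CH3:5].N=[C:1]=[NH:7]`. Reading the structures forward, C5-C1 breaks and N7-C4 breaks, while C5-C4 forms. The methyl group thus leaves C1 and arrives at the formyl carbon, which gives `CC=O`. What remains of the amidine is `N=[C:1]=[NH:7]`, in which C1-N7 rises to a double bond. One molecule has become two.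

The saddle point and the minima on both sides of it were optimised at B3LYP-D3(BJ)/def2-SVP in the gas phase; each of the two further levels is a single point on those geometries. Two questions are open. How high does the four-atom ring stand above the starting minimum? By how much does that number differ when these same geometries are evaluated at another level?

A convention comes before any energy: unless something else is named, an energy here is an electronic energy at B3LYP-D3(BJ)/def2-SVP in the gas phase, and a barrier is counted from the minimum at the reactant end of the path. For the height of the saddle point, on the geometries optimised at B3LYP-D3(BJ)/def2-SVP, the saddle point's and those of the minima on both sides, the barrier in electronic energy above the minimum at the reactant end of the path in the gas phase comes to 95.2 kcal/mol at B3LYP-D3(BJ)/def2-SVP, 95.4 kcal/mol at B3LYP/def2-SVP and 98.0 kcal/mol at ωB97M-V/def2-TZVP.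

The reaction energies belong to a paragraph of their own. At the level of the geometry, the splitting into two molecules comes with a 27.3 kcal/mol reaction energy in electronic energy between the minima at the two ends of the path at B3LYP-D3(BJ)/def2-SVP in the gas phase. Leaving the dispersion term out yields a 25.0 kcal/mol reaction energy in electronic energy between the minima at the two ends of the path at B3LYP/def2-SVP//B3LYP-D3(BJ)/def2-SVP in the gas phase. The third level returns a 26.4 kcal/mol reaction energy in electronic energy between the minima at the two ends of the path at ωB97M-V/def2-TZVP//B3LYP-D3(BJ)/def2-SVP in the gas phase.

The shifts of the barrier against the geometry's own level are taken in the same order of levels. As for the dispersion term, at B3LYP-D3(BJ)/def2-SVP, in electronic energy, the D3(BJ) dispersion term moves the barrier, counted from the minimum at the reactant end of the path, by 0.2 kcal/mol, which counts as about the same. As for the third level, set against B3LYP-D3(BJ)/def2-SVP, ωB97M-V/def2-TZVP//B3LYP-D3(BJ)/def2-SVP raises the barrier, counted from the minimum at the reactant end of the path, by 2.8 kcal/mol, both in electronic energy in the gas phase.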